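The forecaster could see the drawn structures, the list of bonds that change, the level of theory and the medium; it could see no energy, no length and no bond order from the calculation. The reactant `[OH:7][C@H:4]1[C@H]2[C@H]3C[C@@H]1N23` is a secondary alcohol built into a polycyclic amine. Its carbinol carbon C4 carries the hydrogen H4 and the hydroxyl oxygen O7, and O7 carries H7. The products are dihydrogen, `[H][H]`, and the ketone `[O:7]=[C:4]1[C@@H]2C[C@@H]3[C@H]1N32`. In this step C4-H4 breaks, O7-H7 breaks and H7-H4 forms, while O7-C4 rises to a double bond. The reacting atoms C4, H4, H7 and O7 close a ring of four atoms at the transition state.

The forecaster reasoned that a loss of dihydrogen through so tight a ring should be costly. It argued that the two hydrogens would have to come within bonding distance while both old bonds were already stretched, and that the orbitals of the growing carbonyl group would give the new bond scant help. The forecaster mistakenly thought that the nitrogen lone pair could feed some electron density toward C4 through the neighbouring ring carbon, which is saturated and gives the lone pair no conjugation with C4. It also expected the rigid cage to keep the hydroxyl hydrogen near the place where it is needed (probably wrongly, since the hydroxyl group can still rotate about O7-C4), and it expected the change of C4 from tetrahedral to trigonal to relieve some eclipsing. The forecaster concluded that these effects should take something off the barrier of an unconstrained secondary alcohol. On the look of the transition state, the forecaster reasoned that the old bonds would have to stretch a long way before the two hydrogens could bond, so that the saddle point should be late. The forecaster judged C4-H4 to be the weaker and the more hydride-like of the two breaking bonds and expected it to be the more stretched. It expected O7-H7 to be stretched by a smaller amount, since the proton was thought to move over onto a hydride already set free.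

Geometry comes before energy. The optimised reactant has C4-H4 at 1.11 Å at the reactant end of the path, and the saddle point has C4-H4 at 1.48 Å at the transition state. The forecast of 1.55 Å for C4-H4 is 0.07 Å longer than the calculated value and counts as a hit. The hydroxyl bond starts as O7-H7 at 0.97 Å at the reactant end of the path and is found as O7-H7 at 1.37 Å at the transition state. For this second breaking bond, the forecast of 1.30 Å for O7-H7 is 0.07 Å shorter than the calculated value and counts as a hit. The new bond appears as H7-H4 at 1.02 Å, against H7-H4 at 0.76 Å at the product end of the path. The saddle point has a single imaginary frequency of 2178i cm-1.

Before the height of the saddle point a convention is needed: energies are given in electronic energy at ωB97M-V/def2-TZVP//B3LYP-D3(BJ)/def2-SVP in the gas phase, unless something else is named, and a barrier is counted from the minimum at the reactant end of the path. The calculation finds a barrier in electronic energy above the minimum at the reactant end of the path at ωB97M-V/def2-TZVP//B3LYP-D3(BJ)/def2-SVP in the gas phase that comes to 89.3 kcal/mol. On the height, the blind forecast of 83.0 kcal/mol for the barrier in electronic energy above the minimum at the reactant end of the path at ωB97M-V/def2-TZVP//B3LYP-D3(BJ)/def2-SVP in the gas phase lies 6.3 kcal/mol under the calculated value.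

The remaining question is how far the bonds have come at the saddle point. In what comes next, by bond order is meant the Wiberg bond order in the IAO basis, by charge the IAO charge, at B3LYP-D3(BJ)/def2-SVP. C4-H4 stands at 60% of its change in bond order at the transition state, and O7-H7 stands at 78% of its change in bond order. The guess that C4-H4 would be the more stretched, with the hydride set free first, does not hold: O7-H7 is the further broken. H7-H4 stands at 27% of its change in bond order. On average the three forming and breaking bonds stand at 55% of their change in bond order. As to the position of the saddle point on the path, the blind forecast that the transition state would be late does not hold: the saddle point is central.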